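`O=[C:4]1[CH2:6][CH:5]=[C:7]1C(F)(F)F`

Off the drawing: C7 carries a trifluoromethyl group and sits right next to C4, the carbonyl carbon, in `O=[C:4]1[CH2:6][CH:5]=[C:7]1C(F)(F)F>>O=[C:4]=[C:7](C(F)(F)F)[CH:5]=[CH2:6]`. The step drawn here, read from left to right, is an electrocyclic ring opening of a cyclobutenone to a vinylketene. Notes on the reactant: a four-membered all-carbon ring of C4, C6, C5 and C7. C6 is the ring methylene, bonded to C4 and C5. C5 holds one hydrogen and shares the ring double bond with C7, which holds no hydrogen. Bond changes to keep straight: C4-C6 breaks. C4-C7 rises to a double bond. C7-C5 drops to a single bond. C5-C6 rises to a double bond. Notes on the product: an open chain in which C4 is the central ketene carbon, double-bonded to oxygen, while C7 bears the trifluoromethyl group and a vinyl group with its methylene end at C6. The structures are the gas-phase ones throughout, and a solvent model is laid on them in single-point calculations; the barriers told here are electronic energies, all at B3LYP-D3(BJ)/def2-SVP; barriers are heights above the reactant at its lowest located minimum. In the gas phase this step's barrier is 25.0 kcal/mol; in a conductor-like polarizable continuum model of toluene it is 26.0 kcal/mol: the change of medium shifts the barrier by +1.0 kcal/mol. Across the 919 steps counted in this class, this change of medium moves the barrier by +0.8 kcal/mol in the median; +0.3 kcal/mol to +1.1 kcal/mol covers eight of ten steps; this step, itself counted, lies within that span. Turning to a further step of this class, the class's rule gives that step's barrier in the conductor-like model of toluene as the one in the gas phase plus 0.8 kcal/mol, in most cases within 0.5 kcal/mol, the span's greatest distance from the median; the margin takes up the spread of the shift: how near a continuum model comes to a real solvent is another matter; at 0.5 kcal/mol the margin is over half of the median's 0.8 kcal/mol: the rule says which way the barrier shifts rather than how far. Taking this step as the case, 25.0 kcal/mol plus 0.8 kcal/mol is 25.8 kcal/mol; in the conductor-like model of toluene the calculation finds 26.0 kcal/mol, a distance of 0.2 kcal/mol, inside the margin; the barrier in the gas phase, left as it is, lies 1.0 kcal/mol from the value computed in the conductor-like model of toluene.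

How often such an estimate holds was counted on some computed cases of the class; for further cases it may hold less often.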